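Start with what sits on the reacting atoms in the drawing, `CS[C:6]([O:5][CH2:9][C:1](C(C)=O)=[CH2:8])=[S:2]>>CS[C:6](=[O:5])[S:2][CH2:8][C:1](C(C)=O)=[CH2:9]`. C6 carries a methylthio group besides S2 and O5, and C1, the middle carbon of the allyl part, carries an acetyl group. C9 and C8 are the two ends of that allyl part: C9 is a methylene bonded to O5, and C8 is the terminal methylene, double-bonded to C1. The starting molecule is an allylic xanthate, with the thione sulfur S2 on C6 and the allyl part held through oxygen. S2, C6, O5, C9, C1 and C8 make up the ring of six atoms at the transition state. In the one step drawn, the S2-C8 bond forms and the O5-C9 bond breaks. C6-O5 rises to a double bond and S2-C6 drops to a single bond. In the allyl part, C9-C1 rises to a double bond and C1-C8 drops to a single bond. The product is the isomer in which sulfur holds the allyl part: C6 is now a carbonyl carbon, C8 is a methylene on S2, and C9 is the new terminal methylene.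

For this reaction's class there is a card (a summary in numbers, counted over reactions of one class), made from 40 reactions that we computed ourselves; as drawn, each is a [3,3] rearrangement of an O-allylic thiono compound to the S-allylic thiolo compound, drawn as one step; these reactions all start from an O-allylic S-methyl xanthate, N,N-dimethylthionocarbamate, O-methyl thionocarbonate or thionoester, and bear on the allyl part no group, one group on the middle carbon, or two methyl groups on the carbon that bears oxygen or the far end carbon; where a reaction has more than one path, the card counts the one that passes through a boat-shaped saddle point. The setting: electronic energy, ωB97M-V/def2-TZVP//B3LYP-D3(BJ)/def2-SVP, the gas phase; a barrier is measured from the minimum at the reactant end of the path. The card's barriers have a median of 31.5 kcal/mol; eight of ten lie between 26.7 kcal/mol and 34.3 kcal/mol. The card's test on itself: each member is left out in turn and given the median of the others; the mean absolute error is 2.1 kcal/mol, and 65% of the estimates lie within two kcal/mol. This reaction's own estimate, made without it, is 31.5 kcal/mol. 26.8 kcal/mol is the barrier from this reaction's own calculation. The range of eight in ten of the card's barriers has this one at its lower edge, within 0.1 kcal/mol of that end. 4.7 kcal/mol too high: so the estimate came out, a miss larger than the card's mean error of 2.1 kcal/mol. At the saddle point, the card has S2-C8 between 2.43 Å and 2.67 Å in eight of ten reactions and estimates 2.58 Å; calculated: 2.43 Å; the card has O5-C9 between 1.83 Å and 1.94 Å in eight of ten reactions and estimates 1.90 Å; calculated: 1.82 Å.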